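A: Draw the two side by side: `[CH2:3]=[CH:6][O:5][C@@H:1]([CH:9]=[CH2:4])c1ccncc1` and `[CH2:3]=[CH:6][O:5][C@H:1]([CH:9]=[CH2:4])OCC`. On C1 sit O5, C9 of a vinyl group, and one further group: 4-pyridyl in the first, ethoxy in the second. O5 carries a second vinyl unit, the one that ends in C3.

B: Which bonds must change?

A: C3-C4 forms and O5-C1 breaks. C6-O5 rises to a double bond, and so does C1-C9, while C3-C6 and C4-C9 drop to single bonds. The reacting atoms form a ring of six atoms, and the transition state is a chair.

B: So the varied group stands on an atom that gains or loses a bond?

A: Yes, on C1 itself, the atom that loses O5.

B: What would one expect from the structures alone?

A: The forecaster reasoned that O5-C1 would break ahead of C3-C4. It reasoned that C1 would then carry partial positive charge. The forecaster pictured the ethoxy oxygen sharing a lone pair into the emptying orbital at C1. The forecaster judged the 4-pyridyl group a poor donor toward that carbon; it expected less help from that side. The forecaster expected the ethoxy member to have the lower barrier, and it guessed a size for the gap. Barriers are counted from the reactant at its lowest located minimum; unless something else is named they are given in electronic energy, in the gas phase, at ωB97M-V/def2-TZVP//B3LYP-D3(BJ)/def2-SVP. The blind forecast that the ethoxy member would have the lower barrier holds: the barrier in electronic energy above the reactant at its lowest located minimum at ωB97M-V/def2-TZVP//B3LYP-D3(BJ)/def2-SVP in the gas phase for the 4-pyridyl member, 32.1 kcal/mol, is higher than that for the ethoxy member, 29.7 kcal/mol. On the size of the gap, the blind forecast of 3.0 kcal/mol for the gap by which the ethoxy member would lie below the other, both barriers taken in electronic energy above the reactant at its lowest located minimum at ωB97M-V/def2-TZVP//B3LYP-D3(BJ)/def2-SVP in the gas phase, came out 0.6 kcal/mol too large, which counts as a hit.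

B: And the difference between the two members, stated directly?

A: In the calculation, the barrier in electronic energy above the reactant at its lowest located minimum at ωB97M-V/def2-TZVP//B3LYP-D3(BJ)/def2-SVP in the gas phase of the ethoxy member lies 2.4 kcal/mol below that of the 4-pyridyl member.

B: And at the level of the geometries?

A: Here the barrier in electronic energy above the reactant at its lowest located minimum at B3LYP-D3(BJ)/def2-SVP in the gas phase for the ethoxy member, 23.2 kcal/mol, is lower than that for the 4-pyridyl member, 25.8 kcal/mol.

B: Now the transition states. Which has come further, the bond at the changed carbon or the new one?

A: Charges are IAO charges and bond orders are Wiberg bond orders in the IAO basis, at B3LYP-D3(BJ)/def2-SVP. O5-C1 is further along than C3-C4 at the transition state of the 4-pyridyl member, and at the transition state of the ethoxy member, C3-C4 is less advanced than O5-C1.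

B: How far has each member come overall?

A: The two members are about the same in the mean share of their change in bond order that the two forming and breaking bonds have made and the charge on C4, all at the transition state. The transition state is central in both members.

B: How evenly do the bonds change?

A: The synchronicity at the transition state of the 4-pyridyl member, 0.67, is larger than that at the transition state of the ethoxy member, 0.59.

B: Where does the step end?

A: At the end of the step, the reaction energy in electronic energy between the separate, relaxed molecules of the two sides at ωB97M-V/def2-TZVP//B3LYP-D3(BJ)/def2-SVP in the gas phase for the ethoxy member, -16.1 kcal/mol, is higher than that for the 4-pyridyl member, -18.0 kcal/mol.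

B: Then the charges, starting at the carbon that bears the varied group.

A: At C1, the charge on C1 at the transition state of the 4-pyridyl member, 0.01 e, is more negative than that at the transition state of the ethoxy member, 0.20 e. At C3, the charge on C3 at the transition state of the ethoxy member, -0.34 e, is more negative than that at the transition state of the 4-pyridyl member, -0.31 e. At O5, the charge on O5 at the transition state of the 4-pyridyl member, -0.43 e, is more positive than that at the transition state of the ethoxy member, -0.48 e.

B: Does the charge on O5 go along with the barrier here?

A: In this pair the lower barrier in electronic energy above the reactant at its lowest located minimum at ωB97M-V/def2-TZVP//B3LYP-D3(BJ)/def2-SVP in the gas phase goes with the more negative charge on O5 at the transition state.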